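`Fc1ccccc1[C:5]#[N+:9][S-:1].C[C:8]#[C:7]C=O`

Two bonds have to be made, C5-C8 and S1-C7, in `Fc1ccccc1[C:5]#[N+:9][S-:1].C[C:8]#[C:7]C=O>>C[c:8]1[c:5](-c2ccccc2F)[n:9][s:1][c:7]1C=O`. Nothing leaves: every atom of both molecules stands in the product.

What do the structures bring to these bonds? On the left, C5 carries the fluorophenyl ring and is triply bonded to N9, which carries S1. N9 bears a formal positive charge and S1 a formal negative one. In the alkyne, C8 carries a methyl group and is triply bonded to C7, which carries the aldehyde group. In the product, S1, N9, C5, C8 and C7 make up a five-membered ring, with the fluorophenyl ring on C5, the methyl group on C8 and the aldehyde group on C7.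

As drawn, from left to right, this step is a 1,3-dipolar cycloaddition of a nitrile sulfide to an alkyne.

How high is the barrier on the way to that ring, and is its number the same at each level in hand? The saddle point and the minima on both sides were optimised at B3LYP-D3(BJ)/def2-SVP, and each other level here is a single point on those geometries. For the numbers, barriers are counted from the separated molecules; unless something else is named they are given in electronic energy, in the gas phase, at B3LYP-D3(BJ)/def2-SVP. The calculation gives this step a 5.9 kcal/mol barrier in electronic energy above the separated molecules at B3LYP-D3(BJ)/def2-SVP in the gas phase. The product side of the step comes with a reaction energy in electronic energy between the separate, relaxed molecules of the two sides at B3LYP-D3(BJ)/def2-SVP in the gas phase that comes to -79.6 kcal/mol.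

What does a change of functional alone give? The step now shows a 15.2 kcal/mol barrier in electronic energy above the separated molecules at B3LYP/def2-SVP//B3LYP-D3(BJ)/def2-SVP in the gas phase. In electronic energy in the gas phase, the change from B3LYP-D3(BJ)/def2-SVP to B3LYP/def2-SVP//B3LYP-D3(BJ)/def2-SVP raises the barrier, counted from the separated molecules, by 9.3 kcal/mol. For the two ends of the step, the computed value is a reaction energy in electronic energy between the separate, relaxed molecules of the two sides at B3LYP/def2-SVP//B3LYP-D3(BJ)/def2-SVP in the gas phase that comes to -69.7 kcal/mol.

And with another functional and another basis set in one move? Between the two ends of the step, this single point places a reaction energy in electronic energy between the separate, relaxed molecules of the two sides at ωB97M-V/def2-TZVP//B3LYP-D3(BJ)/def2-SVP in the gas phase that comes to -86.4 kcal/mol. The saddle point stands at a 10.1 kcal/mol barrier in electronic energy above the separated molecules at ωB97M-V/def2-TZVP//B3LYP-D3(BJ)/def2-SVP in the gas phase. In electronic energy in the gas phase, the change from B3LYP-D3(BJ)/def2-SVP to ωB97M-V/def2-TZVP//B3LYP-D3(BJ)/def2-SVP raises the barrier, counted from the separated molecules, by 4.2 kcal/mol.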